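In `[CH2:5]=[CH:4]/[CH:1]=[CH:8]/B(OC)OC` a dimethoxyboryl group sits on C8, one end of the conjugated chain C8, C1, C4, C5, and the other end, C5, is a methylene end. In `[CH:3]#[C:7]C(C)=O` an acetyl group sits on C7, one carbon of the triple bond, and the other carbon, C3, carries a hydrogen. The reaction as drawn is `COB(OC)/[CH:8]=[CH:1]/[CH:4]=[CH2:5].CC(=O)[C:7]#[CH:3]>>COB(OC)[C@H:8]1[CH:1]=[CH:4][CH2:5][CH:3]=[C:7]1C(C)=O`.

As drawn, from left to right, this step is a Diels-Alder reaction with an alkyne as the dienophile.

Turning an acyl group about its bond to the alkyne carbon can give more than one saddle point, and only one of them is given here, so its barrier is not shown to be the lowest; in a check of twelve reactions of ester and ketone alkynes (b3lyp-d3bj with def2-svp, three starts each, one group turned) two or three were found, the next about as high as the lowest on ten.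

C5-C3 and C8-C7 are the two bonds that form, and at the transition state the reacting atoms make a ring of six atoms. C4-C1 rises to a double bond, while C5-C4 and C1-C8 each drop to a single bond. C3-C7 drops from a triple to a double bond. In the product `COB(OC)[C@H:8]1[CH:1]=[CH:4][CH2:5][CH:3]=[C:7]1C(C)=O` the six-membered ring carries the boryl group on C8 and the acetyl group on C7.

From the structures one would expect the carbonyl group to pull electron density from the triple bond. The forecaster reasoned that this pull would give good orbital matching between the two partners. It thought that the boryl group would work slightly against that polarization. The forecaster expected the linear alkyne to cost extra energy because it must bend. For the overall change, the forecaster reasoned that two pi bonds would be traded for two new sigma bonds. It expected an exothermic step with the new ring double bond in conjugation with the ketone.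

How high is the barrier of this saddle point? Here the level is ωB97M-V/def2-TZVP//B3LYP-D3(BJ)/def2-SVP in the gas phase, energies are told in electronic energy and a barrier is measured from the separated molecules, save where something else is named. The calculation arrives at a barrier of 17.0 kcal/mol in electronic energy above the separated molecules at ωB97M-V/def2-TZVP//B3LYP-D3(BJ)/def2-SVP in the gas phase. As to the height, the blind forecast of 20.0 kcal/mol for the barrier in electronic energy above the separated molecules at ωB97M-V/def2-TZVP//B3LYP-D3(BJ)/def2-SVP in the gas phase lies 3.0 kcal/mol over the calculated value.

The same saddle point carries other numbers once the kind of energy changes. The first stop on this way is a barrier of 18.6 kcal/mol in electronic energy with zero-point energy above the separated molecules at ωB97M-V/def2-TZVP//B3LYP-D3(BJ)/def2-SVP in the gas phase. The enthalpy of activation is the difference in enthalpy between the saddle point and the separated molecules, with the vibrational, rotational and translational terms included. Its value comes out as a barrier of 17.8 kcal/mol in enthalpy above the separated molecules at ωB97M-V/def2-TZVP//B3LYP-D3(BJ)/def2-SVP in the gas phase. Free energy then gives a barrier of 32.7 kcal/mol in free energy (harmonic, 1 atm) above the separated molecules at ωB97M-V/def2-TZVP//B3LYP-D3(BJ)/def2-SVP in the gas phase. A separate treatment of the low modes gives a barrier of 33.1 kcal/mol in free energy (low modes after Grimme, 1 atm) above the separated molecules at ωB97M-V/def2-TZVP//B3LYP-D3(BJ)/def2-SVP in the gas phase. The other standard state leaves two further values, a barrier of 30.8 kcal/mol in free energy (harmonic, 1 M) above the separated molecules at ωB97M-V/def2-TZVP//B3LYP-D3(BJ)/def2-SVP in the gas phase and a barrier of 31.2 kcal/mol in free energy (low modes after Grimme, 1 M) above the separated molecules at ωB97M-V/def2-TZVP//B3LYP-D3(BJ)/def2-SVP in the gas phase.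

The structures can also stay fixed while the method changes. One set of structures, the saddle point and the minima on both sides as optimised at B3LYP-D3(BJ)/def2-SVP, gives a barrier in electronic energy above the separated molecules in the gas phase of 8.8 kcal/mol at B3LYP-D3(BJ)/def2-SVP, 8.0 kcal/mol at B3LYP-D3(BJ)/6-31G(d), 15.5 kcal/mol at M06-2X/6-311+G(d,p), 16.8 kcal/mol at M06-2X/def2-TZVP and 17.0 kcal/mol at ωB97M-V/def2-TZVP. Set against the level of the geometries, each of the others has its own shift. For the smaller basis of the same functional, in electronic energy in the gas phase, the change from B3LYP-D3(BJ)/def2-SVP to B3LYP-D3(BJ)/6-31G(d)//B3LYP-D3(BJ)/def2-SVP moves the barrier, counted from the separated molecules, by 0.8 kcal/mol: the two values count as about the same. In electronic energy in the gas phase, the change from B3LYP-D3(BJ)/def2-SVP to M06-2X/6-311+G(d,p)//B3LYP-D3(BJ)/def2-SVP raises the barrier, counted from the separated molecules, by 6.7 kcal/mol. In electronic energy in the gas phase, the change from B3LYP-D3(BJ)/def2-SVP to M06-2X/def2-TZVP//B3LYP-D3(BJ)/def2-SVP raises the barrier, counted from the separated molecules, by 8.0 kcal/mol.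

The last question is where the step leads. The path ends with a reaction energy of -62.2 kcal/mol in electronic energy between the minima at the two ends of the path at ωB97M-V/def2-TZVP//B3LYP-D3(BJ)/def2-SVP in the gas phase. The geometries' own level gives a reaction energy of -63.0 kcal/mol in electronic energy between the minima at the two ends of the path at B3LYP-D3(BJ)/def2-SVP in the gas phase. The two sides have a reaction energy of -67.6 kcal/mol in electronic energy between the separate, relaxed molecules of the two sides at ωB97M-V/def2-TZVP//B3LYP-D3(BJ)/def2-SVP in the gas phase. The blind forecast of -46.0 kcal/mol for the reaction energy in electronic energy between the separate, relaxed molecules of the two sides at ωB97M-V/def2-TZVP//B3LYP-D3(BJ)/def2-SVP in the gas phase lies 21.6 kcal/mol over the calculated value.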